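Look at what sits on the reacting carbons in `CC[C:3]1=[CH:9][CH:5]=[CH:6]C1.O=[N+]([O-])[C:7]#[C:4]C(F)(F)F>>CC[C@:3]12C[C@H:6]([CH:5]=[CH:9]1)[C:7]([N+](=O)[O-])=[C:4]2C(F)(F)F`. The ethyl group stands on C3, at one end of the diene in the five-membered ring. C6, at the other end, carries only hydrogen, and the ring methylene carbon links C3 and C6. On the alkyne the nitro group stands on C7 and the trifluoromethyl group stands on C4. Two bonds must form: C3-C4 and C6-C7. In the ring, C9-C5 rises to a double bond, C3-C9 drops to a single bond and C5-C6 drops to a single bond.

As drawn, from left to right, this step is a Diels-Alder reaction with an alkyne as the dienophile.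

The forecaster reasoned that the five-membered ring would hold the diene in its reactive shape at little cost. It thought the ethyl group would help the pairing with the alkyne. The forecaster reasoned that the nitro and trifluoromethyl groups would make the alkyne a very good electron acceptor. The forecaster judged that the quaternary centre forming at C3 would add some cost to the barrier. For the overall change, one would expect a strongly exothermic step, with a triple bond and two conjugated double bonds giving way to two new single bonds and two double bonds. The forecaster reasoned that the bridged product would give part of that energy back.

Now for the climb itself. Unless something else is named, an energy here is an electronic energy at ωB97M-V/def2-TZVP on geometries from B3LYP-D3(BJ)/def2-SVP in the gas phase and a barrier is counted from the separated molecules. The calculation gives a barrier of 2.5 kcal/mol above the separated molecules, in electronic energy at ωB97M-V/def2-TZVP//B3LYP-D3(BJ)/def2-SVP in the gas phase. The blind forecast of 14.0 kcal/mol for the barrier in electronic energy above the separated molecules at ωB97M-V/def2-TZVP//B3LYP-D3(BJ)/def2-SVP in the gas phase proved 11.5 kcal/mol too high.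

That figure treats the atoms as standing still. Zero-point energy is the vibrational energy that a molecule keeps even at absolute zero. Counting that term gives a barrier of 3.7 kcal/mol above the separated molecules, in electronic energy with zero-point energy at ωB97M-V/def2-TZVP//B3LYP-D3(BJ)/def2-SVP in the gas phase. The next entry is a barrier of 3.4 kcal/mol above the separated molecules, in enthalpy at ωB97M-V/def2-TZVP//B3LYP-D3(BJ)/def2-SVP in the gas phase. For a chemist planning a reaction, the usual figure is a barrier of 18.6 kcal/mol above the separated molecules, in free energy (harmonic, 1 atm) at ωB97M-V/def2-TZVP//B3LYP-D3(BJ)/def2-SVP in the gas phase. The low-mode treatment gives a barrier of 18.6 kcal/mol above the separated molecules, in free energy (low modes after Grimme, 1 atm) at ωB97M-V/def2-TZVP//B3LYP-D3(BJ)/def2-SVP in the gas phase. A change of standard state gives a barrier of 16.7 kcal/mol above the separated molecules, in free energy (harmonic, 1 M) at ωB97M-V/def2-TZVP//B3LYP-D3(BJ)/def2-SVP in the gas phase. With both changes in place, the figure is a barrier of 16.7 kcal/mol above the separated molecules, in free energy (low modes after Grimme, 1 M) at ωB97M-V/def2-TZVP//B3LYP-D3(BJ)/def2-SVP in the gas phase.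

Where does the count start? The calculation also shows a barrier of 9.2 kcal/mol above the complex of the two partners, in electronic energy at ωB97M-V/def2-TZVP//B3LYP-D3(BJ)/def2-SVP in the gas phase. The same start gives a barrier of 11.8 kcal/mol above the complex of the two partners, in free energy (harmonic, 1 atm) at ωB97M-V/def2-TZVP//B3LYP-D3(BJ)/def2-SVP in the gas phase. The low-mode treatment there gives a barrier of 11.0 kcal/mol above the complex of the two partners, in free energy (low modes after Grimme, 1 atm) at ωB97M-V/def2-TZVP//B3LYP-D3(BJ)/def2-SVP in the gas phase.

Concerning where the step leads, the blind forecast of -38.0 kcal/mol for the reaction energy in electronic energy between the separate, relaxed molecules of the two sides at ωB97M-V/def2-TZVP//B3LYP-D3(BJ)/def2-SVP in the gas phase proved 20.8 kcal/mol too high. The step shows a reaction energy that comes to -58.8 kcal/mol between the separate, relaxed molecules of the two sides, in electronic energy at ωB97M-V/def2-TZVP//B3LYP-D3(BJ)/def2-SVP in the gas phase. The path shows a reaction energy that comes to -50.9 kcal/mol between the minima at the two ends of the path, in electronic energy at ωB97M-V/def2-TZVP//B3LYP-D3(BJ)/def2-SVP in the gas phase.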